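Notes to self, structures first. In `C[N+:1](=[CH2:6])[CH2-:5].CC(=O)O[C:2]1=[CH:3]CCC1>>CC(=O)O[C@:2]12CCC[C@H:3]1[CH2:5][N:1](C)[CH2:6]2`, the oxygen of an acetate group stands on C2, one hydrogen on C3, a methyl group on N1, and C5 and C6 are both methylene ends.

The step drawn here, read from left to right, is a 1,3-dipolar cycloaddition of an azomethine ylide to an alkene.

On the left, the azomethine ylide `[CH2:6]=[N+:1]([CH2-:5])C` is a chain of three atoms, C6, N1 and C5. N1 carries the formal plus charge and C5 the formal minus charge, with C6-N1 drawn double and N1-C5 drawn single. Its partner is the alkene `CC(=O)O[C:2]1=[CH:3]CCC1`, a cyclopentene whose ring double bond is C2-C3. The right side is one neutral molecule, `CC(=O)O[C@:2]12CCC[C@H:3]1[CH2:5][N:1](C)[CH2:6]2`, with no formal charges. Two bonds are new, C6-C2 and C5-C3. C6-N1 drops to a single bond. C2-C3 drops to a single bond. The new five-membered ring runs N1, C5, C3, C2, C6 and shares C2-C3 with the old carbocycle, which gives two fused five-membered rings. In the product, N1 has three single bonds, to the methyl carbon, C5 and C6. C2 is bonded to the acetate oxygen, C3, C6 and a ring methylene, and it carries no hydrogen. C3 is bonded to C2, C5 and a ring methylene, and it carries one hydrogen. The drawing gives both C2 and C3 a defined configuration.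

The energies are electronic, in the gas phase; one set of geometries, optimised at B3LYP-D3(BJ)/def2-SVP, serves both levels; a reaction energy is the difference between the separate, relaxed molecules of the two sides. For this step the calculation gives a reaction energy of -64.3 kcal/mol at B3LYP/def2-SVP and of -73.2 kcal/mol at B3LYP-D3(BJ)/def2-SVP, a shift of -8.9 kcal/mol. Within the class, over 449 counted steps, the median shift is -8.0 kcal/mol and eight of ten fall between -9.3 kcal/mol and -6.5 kcal/mol; among those counted, this step lies inside that span. For a further step in this class, its reaction energy at B3LYP/def2-SVP less 8.0 kcal/mol stands for the one at B3LYP-D3(BJ)/def2-SVP, with a margin of 1.5 kcal/mol, that span's farthest reach from its median; the margin tells how well the one level can stand in for the other in this class, not how accurate either is. For this step the rule yields -64.3 kcal/mol less 8.0 kcal/mol, that is -72.3 kcal/mol, where B3LYP-D3(BJ)/def2-SVP gives -73.2 kcal/mol, a gap of 0.9 kcal/mol, inside the margin.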